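`COC(=O)C[N+:4](=[CH2:3])[O-:9].O=C(C(F)(F)F)[CH:1]=[CH2:8]`

The bonds to be made and changed are C3-C8, O9-C1, C3-N4 and C8-C1, and all four can be read off the reaction as drawn: `COC(=O)C[N+:4](=[CH2:3])[O-:9].O=C(C(F)(F)F)[CH:1]=[CH2:8]>>COC(=O)C[N:4]1[CH2:3][CH2:8][C@@H:1](C(=O)C(F)(F)F)[O:9]1`. As drawn, from left to right, this step is a 1,3-dipolar cycloaddition of a nitrone to an alkene.

Take the two partners in turn, as you would when planning the reaction. The nitrone is `[CH2:3]=[N+:4]([O-:9])CC(=O)OC`. Its reacting carbon, C3, is a plain methylene end with two hydrogens and no other group on it. C3 is double-bonded to N4, which carries the formal positive charge. N4 also holds O9, which carries the formal negative charge, and a methylene group bearing the methyl ester. The ester is therefore one carbon away from N4 and stands on neither of the atoms that form new bonds.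

The alkene is `[CH2:8]=[CH:1]C(=O)C(F)(F)F`. C8 is its bare methylene end, again with two hydrogens. C1 is the substituted end, with one hydrogen and the ketone carbonyl attached directly. On the far side of that carbonyl sits the trifluoromethyl group, so the three fluorines are two carbons away from C1.

Now the bookkeeping, atom by atom. The new bond C3-C8 forms between the two methylene ends. The new bond O9-C1 forms between the nitrone oxygen and the substituted alkene carbon. C3-N4 drops to a single bond, and C8-C1 drops to a single bond. The nitrogen-oxygen bond is drawn on both sides of the arrow, and the two formal charges are gone from the drawn product.

The product is `COC(=O)C[N:4]1[CH2:3][CH2:8][C@@H:1](C(=O)C(F)(F)F)[O:9]1`. Walk around its five-membered ring and you meet N4, C3, C8, C1 and O9, then N4 again. The ester arm stays on N4, and the trifluoromethyl ketone stays on C1, which is now a stereocentre as drawn. C3 and C8 end up as neighbouring ring methylenes. The path taken from these partners to this ring passes through an exo transition state, with the ketone carbonyl s-cis to the reacting C8-C1 double bond.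

At B3LYP-D3(BJ)/def2-SVP in the gas phase: electronic energies, counted from the complex of the two partners; a bond's progress is the share made of its change in Wiberg bond order between the path's two ends. The step has a barrier of 9.4 kcal/mol and a reaction energy of -18.0 kcal/mol. The saddle point in numbers: C3-C8 2.04 Å (bond order 0.46) and O9-C1 2.37 Å (bond order 0.22). The 415 steps of its class, computed alike, have a median of 39% for how far the two forming bonds have come at the saddle point, and eight of ten lie between 30% and 42%; here it is 35% on the mean: this step lies inside that span. Halved at the median of their reaction energies, -20.9 kcal/mol, these steps show a median of 37% at the saddle points of the more downhill half and of 41% in the other half: in this class the bonds have come less far at the saddle points of the more downhill steps; this step is of the less downhill half. Beside two other classes computed alike, from the most downhill on, each with its median reaction energy and the median of how far the bonds have come at its saddle points: 149 steps of the kind a 1,3-dipolar cycloaddition of a nitrile imine to an alkyne: -107.9 kcal/mol, 15%; this step's own class, 415 steps: -20.9 kcal/mol, 39%; 509 steps of the kind a Cope rearrangement: -2.0 kcal/mol, 49%. On a next step of this step's class allow for 9 points to either side of the class's median: eight of ten or more of its steps lie within that; less far the more downhill that next step is.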